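How far along its path does the saddle point of this step lie, and does the step go with its class?

Let us take it slowly, and begin at the reactant end of the path, before any bond has started to change. The reaction as drawn is `C[C:4]#[N+:8][CH2-:3].C[C:2]#[C:6]c1ccccc1Cl>>C[C:4]1=[N:8][CH2:3][C:6](c2ccccc2Cl)=[C:2]1C`. Two separate molecules stand on the left, so we look at each in turn. One molecule, `[CH2-:3][N+:8]#[C:4]C`, has a chain of three atoms that matter here: C3, N8 and C4. C3 is a methylene end and bears the formal negative charge. N8 stands in the middle of the chain and bears the formal positive charge; it carries no group of its own. C4, at the other end of the chain, carries a methyl group and is joined to N8 by a triple bond. The other molecule, `C[C:2]#[C:6]c1ccccc1Cl`, has its triple bond in C2-C6. C2 carries a methyl group. C6 carries a phenyl ring, and that ring has a chlorine atom on the ring carbon next to the one bound to C6. The step drawn here, read from left to right, is a 1,3-dipolar cycloaddition of a nitrile ylide to an alkyne.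

Now lay the two ends of the step side by side and see what has to happen. Two bonds form, C4-C2 and C3-C6, and no bond is drawn as breaking. Each new bond joins one end of the three-atom chain to one carbon of the alkyne. C2-C6 is drawn triple on the left and double on the right. The carbon-nitrogen triple bond at N8 is likewise drawn double in the product, and the two formal charges are gone there. The product, `C[C:4]1=[N:8][CH2:3][C:6](c2ccccc2Cl)=[C:2]1C`, has a five-membered ring that contains one nitrogen atom, and its ring atoms run C4, N8, C3, C6, C2 and back to C4. Now look at what sits on the atoms of each new bond. C4-C2 joins two carbons that each carry a methyl group. C3-C6 joins the methylene carbon, with its two hydrogens, to the carbon that carries the chlorine-bearing phenyl ring.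

Energies are electronic, at B3LYP-D3(BJ)/def2-SVP in the gas phase, counted from the complex of the two partners; how far a bond has come means the share made of its change in Wiberg bond order between the path's two ends. This step's barrier is 11.7 kcal/mol and its reaction energy -83.1 kcal/mol. The saddle point has C4-C2 at 2.33 Å (bond order 0.24) and C3-C6 at 2.63 Å (bond order 0.16). On the mean the two forming bonds have come 19% of their way at the saddle point; the 207 steps of its class computed alike show a median of 19%, eight of ten between 16% and 20%: this step lies at that median. Of these steps the half with a reaction energy of -86.8 kcal/mol or under has its saddle points at a median of 18%, the other half at 19%: within a point of each other: in this class the two halves do not part; this step is of the less downhill half. Three classes computed alike, in the order of their median reaction energies, each with that median and with the median of how far the bonds have come at its saddle points: this step's class, 207 steps: -86.8 kcal/mol, 19%; a transfer of two hydrogens from formic acid to a carbonyl group, drawn as one step, 198 steps: -17.6 kcal/mol, 42%; a Chugaev elimination, 110 steps: +5.0 kcal/mol, 46%. A next step of this step's class has 3 points to allow for around the class's median: eight of ten or more of its steps keep within that.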